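Around the reacting atoms of `COC[C:8]([CH-:9][N+:3](C)=[CH2:2])=[C:4](C)[CH3:5]>>COC/[C:8](=[CH:9]/[N:3](C)[CH3:2])[C:4](C)=[CH2:5]`, C5 is a methyl carbon on C4, C4 bears another methyl group, C8 bears a methoxymethyl group, and N3 bears a methyl group. As drawn, from left to right, this step is a [1,6] shift of hydrogen from a methyl group, cis to the dipole on the far carbon of the vinyl group, to the methylene end of a vinyl azomethine ylide, giving an N-methyl-1-aminodiene. The reactant has separated formal charges and is neutral overall: N3 carries the positive charge and is joined to C2 by a double bond, while C9, which bears one hydrogen, carries the negative charge and stands between N3 and C8. The double bond of the vinyl group joins C8 to C4. The product carries no formal charge on any atom. One bond is new on the product side, H5-C2, and one is gone, H5-C5: H5 passes from C5 to C2, which turns the methylene end C2 into a methyl group on N3 and makes C5 a methylene end. C5-C4 and C8-C9 each rise to a double bond. C4-C8 and N3-C2 each drop to a single bond. In the product, the diene runs from C5 through C4 and C8 to C9, and N3 stands on C9.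

The two levels differ in how the energy is computed, not in the structures: the geometries are those of B3LYP-D3(BJ)/def2-SVP; each reaction energy is taken between the reactant and the product, each at its lowest located minimum; electronic energies in the gas phase are used throughout. This step's reaction energy is -26.0 kcal/mol at M06-2X/def2-TZVP and -27.3 kcal/mol at ωB97M-V/def2-TZVP, a shift of -1.3 kcal/mol. Over 127 counted steps of this class, the same change of level shifts the reaction energy by -1.7 kcal/mol in the median, by -2.6 kcal/mol to -1.0 kcal/mol in eight of ten; this step is among those counted and lies inside that span. On a further step of the class, its reaction energy at M06-2X/def2-TZVP less 1.7 kcal/mol stands for the one at ωB97M-V/def2-TZVP; 0.9 kcal/mol is the margin (how far that span reaches from its median); the margin is on the shift between the two levels alone, not on how accurate either level is; in this class the margin exceeds half of the median shift (0.9 kcal/mol against 1.7 kcal/mol): eight of ten counted steps shift the same way, by anything from -2.6 kcal/mol to -1.0 kcal/mol, so the rule gives the direction rather than the size. This step by the rule: -26.0 kcal/mol less 1.7 kcal/mol comes to -27.7 kcal/mol; the calculation at ωB97M-V/def2-TZVP has -27.3 kcal/mol; the two values lie 0.4 kcal/mol apart, inside the margin; without the median shift the two values lie 1.3 kcal/mol apart.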